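As drawn, `CC[C@H]1[CH2:8][N:9]1C` is a three-membered ring of one nitrogen and two carbons. N9 carries a methyl group. One ring carbon carries an ethyl group and is a stereocentre; the other ring carbon, C8, carries only hydrogens, among them H8. C8 and N9 are directly bonded, so H8 sits one atom away from the nitrogen.

The step, written with labels as `CC[C@@H]1[N:9](C)[CH2:8]1>>CC[C@@H]1[NH+:9](C)[CH-:8]1`, moves H8 from carbon to nitrogen. C8-H8 breaks and N9-H8 forms. The ring itself stays drawn as it was. In the product `CC[C@H]1[CH-:8][NH+:9]1C` the nitrogen has four substituents and a formal positive charge, while C8 keeps one hydrogen and bears a formal negative charge, so two opposite charges stand on neighbouring ring atoms. At the saddle point the reacting atoms C8, H8 and N9 form a ring of three atoms.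

Two things are open for a reader who meets such a step in a paper. How high is the barrier for this shift of hydrogen between adjacent atoms? And how does that number move when the energy is evaluated at another level on the structures located at the first?

The convention comes before any energy: the level is B3LYP-D3(BJ)/def2-SVP in the gas phase and the energies are given in electronic energy, unless something else is named; a barrier is counted from the minimum at the reactant end of the path.

The shifts are taken one level after another, beginning with the level that shares the basis set of the optimisation. The calculation gives that, set against B3LYP-D3(BJ)/def2-SVP, B3LYP/def2-SVP//B3LYP-D3(BJ)/def2-SVP moves the barrier, counted from the minimum at the reactant end of the path, by 0.5 kcal/mol, which counts as about the same, both in electronic energy in the gas phase. Going on to the first of the two levels with the other basis set, set against B3LYP-D3(BJ)/def2-SVP, M06-2X/def2-TZVP//B3LYP-D3(BJ)/def2-SVP moves the barrier, counted from the minimum at the reactant end of the path, by 0.7 kcal/mol, which counts as about the same, both in electronic energy in the gas phase. For the remaining level, set against B3LYP-D3(BJ)/def2-SVP, ωB97M-V/def2-TZVP//B3LYP-D3(BJ)/def2-SVP lowers the barrier, counted from the minimum at the reactant end of the path, by 1.2 kcal/mol, both in electronic energy in the gas phase.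

What is shown concerns these four levels and this one saddle point, and nothing beyond them. As for the barriers themselves, the calculation gives that, on the geometries optimised at B3LYP-D3(BJ)/def2-SVP, the saddle point's and those of the minima on both sides, the barrier in electronic energy above the minimum at the reactant end of the path in the gas phase comes to 67.3 kcal/mol at B3LYP-D3(BJ)/def2-SVP, 67.8 kcal/mol at B3LYP/def2-SVP, 68.0 kcal/mol at M06-2X/def2-TZVP and 66.1 kcal/mol at ωB97M-V/def2-TZVP.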